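Let us start with what stands on the board. The parent is `N[c:6]1[cH:4]o[cH:5][n:8]1`, a five-membered ring with one oxygen and one nitrogen, and an amino group on C6. C5 is the carbon between the ring oxygen and N8; C4 is the carbon on the other side of that oxygen, next to C6. In the step we are asking about, C5-C4 forms across the ring, which gives `N[C:6]1=[N:8][CH:5]2O[CH:4]12`, where the oxygen ends up in a three-membered ring fused to a four-membered one. The one thing we change is the group on C5: hydrogen in the parent, hydroxy in `Nc1coc(O)n1`. That group sits directly on an atom that gains a bond.

What would one say from the drawings alone? The forecaster reasoned that the hydroxy group would add only a small benefit to the reactant ring, since the amino group already pushes electron density into it. It reasoned that in the product C5 becomes a saturated carbon bearing two oxygens and a nitrogen, and that such a centre should be stabilised by the neighbouring lone pairs. The forecaster assumed that this product-side benefit would already be felt at the saddle point. It therefore expected the hydroxy member to have the lower barrier, with the gain limited by the small ring and by the reactant conjugation that would be given up.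

Before any energy, our convention: energies are given in electronic energy at ωB97M-V/def2-TZVP//B3LYP-D3(BJ)/def2-SVP in the gas phase, unless something else is named, and a barrier is counted from the minimum at the reactant end of the path. On the question of which member, the blind forecast that the hydroxy member would have the lower barrier holds: the barrier in electronic energy above the minimum at the reactant end of the path at ωB97M-V/def2-TZVP//B3LYP-D3(BJ)/def2-SVP in the gas phase for the hydroxy member, 73.2 kcal/mol, is lower than that for the hydrogen member, 85.2 kcal/mol. The computed difference comes next: the barrier in electronic energy above the minimum at the reactant end of the path at ωB97M-V/def2-TZVP//B3LYP-D3(BJ)/def2-SVP in the gas phase of the hydroxy member lies 12.0 kcal/mol below that of the hydrogen member. For its size, the blind forecast of 3.0 kcal/mol for the gap by which the hydroxy member would lie below the other, both barriers taken in electronic energy above the minimum at the reactant end of the path at ωB97M-V/def2-TZVP//B3LYP-D3(BJ)/def2-SVP in the gas phase, came out 9.0 kcal/mol too small.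

Now we look at where the step ends, and in the calculation the reaction energy in electronic energy between the minima at the two ends of the path at ωB97M-V/def2-TZVP//B3LYP-D3(BJ)/def2-SVP in the gas phase for the hydroxy member, 59.3 kcal/mol, is higher than that for the hydrogen member, 57.1 kcal/mol. At this level, then, the forecaster's expectation of a net product-side benefit from the hydroxy group does not hold.

Then the two saddle points, one member at a time. The transition state of the hydrogen member is early. The transition state of the hydroxy member is central.

The changed group stands on C5. We ask about the charge there, and for that we note that the charges are IAO charges and the bond orders are of Wiberg's kind, in the IAO basis, at B3LYP-D3(BJ)/def2-SVP. On the substituted carbon, the charge on C5 at the transition state of the hydrogen member, 0.37 e, is more negative than that at the transition state of the hydroxy member, 0.62 e. At the other end of the new bond, the charge on C4 at the transition state of the hydrogen member, -0.28 e, is more negative than that at the transition state of the hydroxy member, -0.24 e.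

That leaves the new bond itself. And the C5-C4 distance at the transition state?

In this pair the lower barrier in electronic energy above the minimum at the reactant end of the path at ωB97M-V/def2-TZVP//B3LYP-D3(BJ)/def2-SVP in the gas phase goes with the shorter C5-C4 distance at the transition state.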